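`C[C:5]([N+](=O)[O-])=[CH2:3].FC(F)(F)[C:9](=[O:6])[O:2][OH:7]`

I start with what sits on the reacting atoms. In the alkene, C5 carries a nitro group and a methyl group, and its double-bond partner C3 is a bare methylene end. In the peracid, O7 carries H7 and is tied to O2. O2 sits on C9, which is double-bonded to O6 and bears a trifluoromethyl group.

Written out, the step is `C[C:5]([N+](=O)[O-])=[CH2:3].FC(F)(F)[C:9](=[O:6])[O:2][OH:7]>>C[C@:5]1([N+](=O)[O-])[CH2:3][O:7]1.FC(F)(F)[C:9]([OH:6])=[O:2]`.

As drawn, from left to right, this step is an epoxidation of an alkene by a peracid (the Prilezhaev reaction).

Reading the two sides against each other, C3-O7 and C5-O7 form, O7-O2 and O7-H7 break, and H7-O6 forms. The drawn product `C[C@:5]1([N+](=O)[O-])[CH2:3][O:7]1` has a three-membered ring of C3, C5 and O7. The drawn acid `[O:2]=[C:9]([OH:6])C(F)(F)F` has the former H7 on O6. C3-C5 drops to a single bond, C9-O6 drops to a single bond, and O2-C9 gains double-bond character.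

The saddle point and the minima on both sides were optimised at B3LYP-D3(BJ)/def2-SVP, and every other level here is a single point on those geometries. How high is the barrier, how much energy does the step give back, and how far do these numbers differ from level to level?

Barriers are counted from the separated molecules; unless something else is named they are given in electronic energy, in the gas phase, at B3LYP-D3(BJ)/def2-SVP.

The calculation gives a barrier of 12.6 kcal/mol in electronic energy above the separated molecules at B3LYP-D3(BJ)/def2-SVP in the gas phase. The step comes with a -50.7 kcal/mol reaction energy in electronic energy between the separate, relaxed molecules of the two sides at B3LYP-D3(BJ)/def2-SVP in the gas phase.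

Now the functional stays and the basis set changes. This single point gives a barrier of 14.3 kcal/mol in electronic energy above the separated molecules at B3LYP-D3(BJ)/def2-TZVP//B3LYP-D3(BJ)/def2-SVP in the gas phase. For the whole step there is a -47.7 kcal/mol reaction energy in electronic energy between the separate, relaxed molecules of the two sides at B3LYP-D3(BJ)/def2-TZVP//B3LYP-D3(BJ)/def2-SVP in the gas phase. In electronic energy in the gas phase, the change from B3LYP-D3(BJ)/def2-SVP to B3LYP-D3(BJ)/def2-TZVP//B3LYP-D3(BJ)/def2-SVP raises the barrier, counted from the separated molecules, by 1.7 kcal/mol.

Next comes a second functional, with the basis set of the optimisation. Here the step has a barrier of 23.0 kcal/mol in electronic energy above the separated molecules at ωB97X-D/def2-SVP//B3LYP-D3(BJ)/def2-SVP in the gas phase. Its overall balance is a -56.9 kcal/mol reaction energy in electronic energy between the separate, relaxed molecules of the two sides at ωB97X-D/def2-SVP//B3LYP-D3(BJ)/def2-SVP in the gas phase. In electronic energy in the gas phase, the change from B3LYP-D3(BJ)/def2-SVP to ωB97X-D/def2-SVP//B3LYP-D3(BJ)/def2-SVP raises the barrier, counted from the separated molecules, by 10.4 kcal/mol.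

That second functional then gets another basis set. The step now has a barrier of 21.3 kcal/mol in electronic energy above the separated molecules at ωB97X-D/6-311+G(d,p)//B3LYP-D3(BJ)/def2-SVP in the gas phase. Its overall balance is a -55.4 kcal/mol reaction energy in electronic energy between the separate, relaxed molecules of the two sides at ωB97X-D/6-311+G(d,p)//B3LYP-D3(BJ)/def2-SVP in the gas phase. In electronic energy in the gas phase, the change from B3LYP-D3(BJ)/def2-SVP to ωB97X-D/6-311+G(d,p)//B3LYP-D3(BJ)/def2-SVP raises the barrier, counted from the separated molecules, by 8.7 kcal/mol.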